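`C[C:6](=[O:10])[C:1](c1ccccn1)=[C:9]=[O:2].CO[C:4]#[CH:3]>>CO[c:4]1[o:10][c:6](C)[c:1](-c2ccccn2)[c:9](=[O:2])[cH:3]1`

`C[C:6](=[O:10])[C:1](c1ccccn1)=[C:9]=[O:2].C[C:4]#[CH:3]>>C[c:6]1[o:10][c:4](C)[cH:3][c:9](=[O:2])[c:1]1-c1ccccn1`

One class holds both reactions shown: taken from left to right as drawn, either one is a [4+2] cycloaddition of an alpha-oxoketene with an alkyne to a 4H-pyran-4-one.

The methoxy member and the methyl member share one left-hand molecule, the alpha-oxoketene `C[C:6](=[O:10])[C:1](=[C:9]=[O:2])c1ccccn1`. In it, C1 carries the ketene unit of C9 and O2, a pyridyl ring and the acetyl carbon C6, whose oxygen is O10. The second left-hand molecule is a terminal alkyne with C4 triple-bonded to C3 and a hydrogen on C3: `[CH:3]#[C:4]OC` in the methoxy member, `[CH:3]#[C:4]C` in the methyl member. The right-hand side of each reaction is a single molecule with a six-membered ring that holds one oxygen: `CO[c:4]1[cH:3][c:9](=[O:2])[c:1](-c2ccccn2)[c:6](C)[o:10]1` for the methoxy member, `C[c:4]1[cH:3][c:9](=[O:2])[c:1](-c2ccccn2)[c:6](C)[o:10]1` for the methyl member. Its ring runs through O10, C4, C3, C9, C1 and C6 and closes back on O10. O2 stands on C9, outside the ring. Two bonds are new on the right-hand side, O10-C4 and C9-C3, and no bond between labelled atoms is gone. O10-C6 drops to a single bond, C1-C9 drops to a single bond, C4-C3 drops to a double bond, and C6-C1 rises to a double bond. The one group that is changed is the substituent on C4: methoxy, bonded through its oxygen, in the methoxy member, and methyl, bonded through its carbon, in the methyl member. On the left-hand side this group is on the alkyne carbon C4, next to C3. On the right-hand side it is on the same atom, which now stands in the ring between O10 and C3. On both sides the group sits directly on an atom whose bonds change.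

Reactants and products keep their gas-phase structures, and the solvent model is applied to these in a single-point calculation; what is compared throughout is the electronic reaction energy at B3LYP-D3(BJ)/def2-SVP; a difference of 1.0 kcal/mol or less is too close to call; above that, the lower reaction energy is the more negative or less positive one; a reaction energy is, for both members, the difference between the separate, relaxed molecules of the two sides, left-hand side subtracted from right-hand side.

For the reaction energy in the gas phase the calculation returns -74.2 kcal/mol for the methoxy member and -62.1 kcal/mol for the methyl member; the two differ by 12.1 kcal/mol, with the methoxy member the lower.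

The methoxy member has a reaction energy of -73.7 kcal/mol in a conductor-like polarizable continuum model of acetonitrile, the methyl member one of -61.4 kcal/mol; the difference comes to 12.3 kcal/mol, and the lower value belongs to the methoxy member.

The difference, the methyl member's reaction energy less the methoxy member's, is what a formal exchange would cost or give: the methyl member's reaction forwards together with the methoxy member's backwards.

Between the gas phase and the conductor-like model of acetonitrile the shifts in reaction energy are +0.5 kcal/mol for the methoxy member, +0.7 kcal/mol for the methyl member; the difference reads +12.1 kcal/mol in the gas phase and +12.3 kcal/mol in the conductor-like model of acetonitrile and so changes by 0.2 kcal/mol.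

Within the class (333 counted pairs from 229 reactions), the median sizes are 0.9 kcal/mol for the shift of a reaction energy and 0.4 kcal/mol for the change of a difference; in eight pairs out of ten the change stays at 1.1 kcal/mol or less; a lower member can be named in the gas phase in 217 pairs: in the conductor-like model of acetonitrile the same member is lower in 196, the other in 1, and the call is too close in 20; this pair is part of that count.

In the case of one more pair from this class, the difference in the conductor-like model of acetonitrile can be put equal to the one in the gas phase, a rule that is off by 1.1 kcal/mol or less eight times out of ten; the lower member stays the lower in 196 of 217 pairs that can be ranked; single reaction energies are shifted at least twice as much, 0.9 kcal/mol against 0.4 kcal/mol in the median; whether the continuum model is right in itself, these counts do not say.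

Carried over unchanged, this pair's difference would be off by 0.2 kcal/mol, within the 1.1 kcal/mol allowed; the ranking is the same both times: the methoxy member lies lower in the gas phase and in the conductor-like model of acetonitrile.

How often such an estimate holds was counted on some computed cases of the class; for further cases it may hold less often.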